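Student: Which bonds change, and how high is the climb, when these two react: `[cH:10]1[cH:6][n:3][n:5][cH:1][n:8]1.CC(C)(C)OC(=O)[CH:2]=[CH2:11]>>CC(C)(C)OC(=O)[C@H:2]1[C@@H:1]2[N:5]=[N:3][C@@H:6]([CH:10]=[N:8]2)[CH2:11]1`?

Tutor: Let us start with what sits on the reacting atoms. One partner is a six-membered ring holding three nitrogen atoms. In that ring C6 carries a hydrogen and is joined to N3 and C10, and C1 carries a hydrogen and stands between N5 and N8. On the other partner C2 bears the ester group, and C11 is the methylene end of the double bond. Two bonds form, C6-C11 and C1-C2. C11-C2 drops to a single bond, while N3-N5 and C10-N8 each rise to a double bond. The ring bonds C6-N3, N5-C1, C10-C6 and C1-N8 each drop to a single bond. In the drawn product C2 still bears the ester group, and C1 and C6 are the two bridgehead atoms of a bicyclic skeleton.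

The step drawn here, read from left to right, is a Diels-Alder reaction of an azine with an alkene.

Now think ahead from the structures alone. The forecaster reasoned that the ring and the ester-bearing alkene would both be poor in electrons. It concluded that such a poorly matched pair would pay for the barrier with little orbital compensation. The forecaster mistakenly argued that C11 would be the more nucleophilic end of the alkene; the ester in fact makes it the electrophilic end. It judged C6 to be the more electrophilic end of the ring, probably wrongly, since that end is usually C1, between two nitrogen atoms. The forecaster inferred that C6-C11 would change before C1-C2. It thought the ester group on C2 would hold back C1-C2. The forecaster pictured one stage of bond making with a single transition state and no intermediate. It judged that transition state to be central.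

Now for the calculation. The level is B3LYP-D3(BJ)/def2-SVP in the gas phase and the energies are given in electronic energy, unless something else is named; a barrier is counted from the complex of the two partners. Charges are IAO charges and bond orders are Wiberg bond orders in the IAO basis.

Watch the pairs C6 and C11, and C1 and C2, along the path. At 2% of the stretch of the path in which the bonds change the electronic energy at B3LYP-D3(BJ)/def2-SVP in the gas phase is 7.7 kcal/mol above the complex of the two partners, with C6-C11 at 2.60 Å (bond order 0.06), C1-C2 at 2.66 Å (0.05).

Stay with the same two pairs of atoms, C6 with C11 and C1 with C2. At 49% of that stretch the energy is 20.6 kcal/mol, with C6-C11 at 2.11 Å (bond order 0.39), C1-C2 at 2.22 Å (0.31).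

The point at 49% of that stretch is not the path's end: its energy stands 28.9 kcal/mol above the minimum at the product end of the path. The calculation finds a reaction energy in electronic energy between the minima at the two ends of the path at B3LYP-D3(BJ)/def2-SVP in the gas phase that comes to -8.3 kcal/mol.

Where on this path does the transition state lie? The transition state lies at 54% of the stretch of the path in which the bonds change. The blind forecast that the transition state would be central holds: judged by how far the bond changes have come, the transition state is central.

How high is the climb to it? In the calculation it comes out as a 20.8 kcal/mol barrier in electronic energy above the complex of the two partners at B3LYP-D3(BJ)/def2-SVP in the gas phase, with a 22.6 kcal/mol barrier in electronic energy above the complex of the two partners at ωB97M-V/def2-TZVP//B3LYP-D3(BJ)/def2-SVP in the gas phase beside it. The blind forecast of 24.0 kcal/mol for the barrier in electronic energy above the complex of the two partners at B3LYP-D3(BJ)/def2-SVP in the gas phase lies 3.2 kcal/mol over the calculated value.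

Do C6-C11 and C1-C2 change one after the other? C6-C11 is half changed at 55% of the stretch of the path in which the bonds change, and C1-C2 is half changed at 62% of that stretch. The blind forecast that C6-C11 would change before C1-C2 along the path has the numbers leaning its way: they put C6-C11 ahead, though not by enough on every measure for a firm call.

As for the course of the whole path, the forecast that the path would run in one stage holds: the path runs in one stage. On the same geometries the more reliable ωB97M-V/def2-TZVP gives this step a reaction energy of -13.8 kcal/mol.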